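The step runs as `[H]/N=[C:2](\[N:1](C)O)[NH:7][CH2:6]C>>C[N:1](O)[CH2:6]C.N=[C:2]=[NH:7]`. The steps classed with this one are steps that start from one molecule, taken from a public data set and computed anew; they share one pattern of bonds with it: a carbon-nitrogen bond forms, two carbon-nitrogen bonds break and a carbon-nitrogen single bond becomes a double bond. Membership goes by the changing bonds and by which of them share an atom, not by what else the molecule bears; the largest member has 10 non-hydrogen atoms.

C6-N1 has to be made, and C6-N7 and N1-C2 have to be broken, while N7-C2 rises to a double bond. The single reactant, `[H]/N=[C:2](/[NH:7][CH2:6]C)[N:1](C)O`, is a guanidine: C2 carries three nitrogens. N1 bears a methyl group and a hydroxyl group. N7 bears one hydrogen and the ethyl group, whose methylene carbon is C6 and whose methyl carbon stands unlabelled. The third nitrogen on C2 has no label; it is joined to C2 by a double bond and carries one hydrogen. C6 is a saturated carbon with two hydrogens, bonded in the reactant to N7 and to its methyl neighbour, and it has no bond to N1. N1 and N7 are linked only through C2. At the saddle point the reacting atoms C6, N1, C2 and N7 form a ring of four atoms. Two molecules come out of one. The new bond C6-N1 gives `C[CH2:6][N:1](C)O`, in which N1 now bears C6 in place of C2. The other product is `N=[C:2]=[NH:7]`, a carbodiimide, in which C2 bears two double bonds to nitrogen and N7 bears one hydrogen beside C2.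

On geometries from B3LYP-D3(BJ)/def2-SVP throughout: electronic energies in the gas phase, with barriers from the minimum at the reactant end of the path. Between M06-2X/def2-TZVP and ωB97M-V/def2-TZVP this step's barrier moves by -1.7 kcal/mol: from 85.5 kcal/mol to 83.8 kcal/mol. Its class, 162 steps computed alike, has a median of -1.2 kcal/mol for that change, with eight of ten from -1.9 kcal/mol to -0.5 kcal/mol: this step lies inside that span. With the median of the class added, the barrier at M06-2X/def2-TZVP met the one at ωB97M-V/def2-TZVP within 0.7 kcal/mol in eight of ten or more of the counted steps; the same sum and allowance serve for a next step computed alike. On this step itself the barrier at M06-2X/def2-TZVP lies 1.7 kcal/mol from the one at ωB97M-V/def2-TZVP; the median added brings it to 84.3 kcal/mol, 0.5 kcal/mol away: within the allowance. This step is one of the 162 steps counted.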